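`C[N+:2](=[CH2:3])[N-:7]C(=O)C(F)(F)F.Clc1ccc([C:4]#[CH:9])cc1`

Start with what sits on the reacting atoms. N2 carries a methyl group and the formal positive charge, and it is double-bonded to C3, a plain methylene end. Next to it, N7 carries the formal negative charge and a trifluoroacetyl group. On the alkyne, C4 bears the chlorophenyl ring and C9 is the terminal carbon with its hydrogen. The reaction as drawn is `C[N+:2](=[CH2:3])[N-:7]C(=O)C(F)(F)F.Clc1ccc([C:4]#[CH:9])cc1>>C[N:2]1[CH2:3][C:4](c2ccc(Cl)cc2)=[CH:9][N:7]1C(=O)C(F)(F)F`.

As drawn, from left to right, this step is a 1,3-dipolar cycloaddition of an azomethine imine to an alkyne.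

Reading across the arrow, two bonds form: C3-C4 and N7-C9. That closes a five-membered ring through N2. C3-N2 drops to a single bond, and C4-C9 is drawn triple on the left and double on the right.

The saddle point of this step and the minima on both sides were optimised at B3LYP-D3(BJ)/def2-SVP. Every other level here is a single-point energy on those structures. How high is the barrier at each level? And how far apart do the levels put it?

Energies are given in electronic energy at B3LYP-D3(BJ)/def2-SVP in the gas phase and a barrier is counted from the separated molecules, unless something else is named. For the structures' own level, the calculation has a 7.7 kcal/mol barrier at B3LYP-D3(BJ)/def2-SVP in the gas phase, in electronic energy, above the separated molecules. Next comes a 15.2 kcal/mol barrier at B3LYP/6-31G(d)//B3LYP-D3(BJ)/def2-SVP in the gas phase, in electronic energy, above the separated molecules. Then there is a 6.5 kcal/mol barrier at PBE0-D3(BJ)/def2-SVP//B3LYP-D3(BJ)/def2-SVP in the gas phase, in electronic energy, above the separated molecules. The last level in this set supplies a 13.0 kcal/mol barrier at ωB97X-D/6-311+G(d,p)//B3LYP-D3(BJ)/def2-SVP in the gas phase, in electronic energy, above the separated molecules.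

Now the other end of the path, the ring product, in the same order of levels. The calculation arrives at a reaction energy of -61.6 kcal/mol at B3LYP-D3(BJ)/def2-SVP in the gas phase, in electronic energy, between the separate, relaxed molecules of the two sides. Next comes a reaction energy of -53.7 kcal/mol at B3LYP/6-31G(d)//B3LYP-D3(BJ)/def2-SVP in the gas phase, in electronic energy, between the separate, relaxed molecules of the two sides. Then there is a reaction energy of -70.5 kcal/mol at PBE0-D3(BJ)/def2-SVP//B3LYP-D3(BJ)/def2-SVP in the gas phase, in electronic energy, between the separate, relaxed molecules of the two sides. The last level supplies a reaction energy of -59.1 kcal/mol at ωB97X-D/6-311+G(d,p)//B3LYP-D3(BJ)/def2-SVP in the gas phase, in electronic energy, between the separate, relaxed molecules of the two sides.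

Back to the barrier, with each level set against the one that produced the structures. In electronic energy in the gas phase, the change from B3LYP-D3(BJ)/def2-SVP to B3LYP/6-31G(d)//B3LYP-D3(BJ)/def2-SVP raises the barrier, counted from the separated molecules, by 7.5 kcal/mol. Next in line, in electronic energy in the gas phase, the change from B3LYP-D3(BJ)/def2-SVP to PBE0-D3(BJ)/def2-SVP//B3LYP-D3(BJ)/def2-SVP lowers the barrier, counted from the separated molecules, by 1.2 kcal/mol. Lastly, in electronic energy in the gas phase, the change from B3LYP-D3(BJ)/def2-SVP to ωB97X-D/6-311+G(d,p)//B3LYP-D3(BJ)/def2-SVP raises the barrier, counted from the separated molecules, by 5.3 kcal/mol.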